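`C[C:9]([CH:1]=[CH2:2])=[CH2:4].O=[N+]([O-])/[CH:3]=[CH:6]/C(F)(F)F`

What does changing the group on C9 of a diene from methyl to chloro do to its cycloaddition with the alkene `O=[N+]([O-])/[CH:3]=[CH:6]/C(F)(F)F`? The nitro group sits on C3 and the trifluoromethyl group on C6, and both of these carbons gain a bond. The methyl member is drawn as `C[C:9]([CH:1]=[CH2:2])=[CH2:4].O=[N+]([O-])/[CH:3]=[CH:6]/C(F)(F)F>>C[C:9]1=[CH:1][CH2:2][C@H:3]([N+](=O)[O-])[C@@H:6](C(F)(F)F)[CH2:4]1`. The chloro member has the diene `[CH2:2]=[CH:1][C:9](=[CH2:4])Cl` in place of `[CH2:2]=[CH:1][C:9](=[CH2:4])C`. The varied group stands on C9, an inner carbon of the diene that gains no new bond. C9 is joined directly to C4, and C4 forms the new bond to C6. C2 stands two bonds from C9 and forms the new bond to C3. C1-C9 rises to a double bond, while C1-C2, C4-C9 and C3-C6 drop to single bonds, and a ring of six atoms closes in the product.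

The forecaster reasoned that the comparison would come down to how the group on C9 changes the diene's ability to give electron density to the two new bonds. It reasoned that methyl would act as a clean donor and would raise the diene's occupied frontier orbital. The forecaster expected the lone pairs of chlorine to donate only weakly. It expected a strong inductive pull from chlorine to offset that donation and to make the diene a worse partner for the alkene. The forecaster concluded that the methyl member would have the lower barrier, and it guessed a value for the gap.

Energies are given in electronic energy at ωB97M-V/def2-TZVP//B3LYP-D3(BJ)/def2-SVP in the gas phase and a barrier is counted from the separated molecules, unless something else is named. On the ordering of the two members, the blind forecast that the methyl member would have the lower barrier holds: the barrier in electronic energy above the separated molecules at ωB97M-V/def2-TZVP//B3LYP-D3(BJ)/def2-SVP in the gas phase for the chloro member, 12.8 kcal/mol, is higher than that for the methyl member, 11.3 kcal/mol. The blind forecast of 1.5 kcal/mol for the gap by which the methyl member would lie below the other, both barriers taken in electronic energy above the separated molecules at ωB97M-V/def2-TZVP//B3LYP-D3(BJ)/def2-SVP in the gas phase, came out exactly right, which counts as a hit. As the effect of the group on C9, the barrier in electronic energy above the separated molecules at ωB97M-V/def2-TZVP//B3LYP-D3(BJ)/def2-SVP in the gas phase of the chloro member lies 1.5 kcal/mol above that of the methyl member.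

Next come the two transition states. Charges are IAO charges and bond orders are Wiberg bond orders in the IAO basis, at B3LYP-D3(BJ)/def2-SVP. C4 stands beside the varied group, and the new bond at C4 is the one to ask about now. At the transition state of the methyl member, C4-C6 is further along than C2-C3, and C4-C6 is further along than C2-C3 at the transition state of the chloro member. Comparing the members at the two new bonds and at their end atoms, the two members are about the same in the share of its change in bond order that C2-C3 has made, the share of its change in bond order that C4-C6 has made, the charge on C2, the charge on C4, the charge on C3 and the charge on C6, all at the transition state. As for the position along the path, the transition state is early in both members. The step ends at the product, and the reaction energy in electronic energy between the separate, relaxed molecules of the two sides at ωB97M-V/def2-TZVP//B3LYP-D3(BJ)/def2-SVP in the gas phase for the methyl member, -55.6 kcal/mol, and that for the chloro member, -55.1 kcal/mol, are about the same. Read at the level that gave the geometries, the barrier in electronic energy above the separated molecules at B3LYP-D3(BJ)/def2-SVP in the gas phase for the methyl member, 3.0 kcal/mol, is lower than that for the chloro member, 4.8 kcal/mol.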